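On seeing `C[O:5][C:9](=O)[NH:1][CH2:7]C` set beside `C[O:5][CH2:7]C` and `O=[C:9]=[NH:1]`, the forecaster thought of an ethyl group handed from nitrogen to the ester oxygen. The forecaster pictured the migrating carbon bound to both partners at once inside a small ring. It reasoned that the angles of such a ring would suit none of the atoms in it. The forecaster judged that the methyl group on the migrating carbon would offer little help, and it thought that the methyl-bearing oxygen would be a weak nucleophile. The forecaster assumed that the stabilisation of the carbamate group would be lost at the saddle point, and it expected the forming cumulated group to repay only part of it. From all this the forecaster concluded that the barrier would be high. For the geometry, the forecaster expected the migrating carbon to sit fairly evenly between nitrogen and oxygen, and it guessed that the forming bond would be somewhat the longer of the two. The forecaster judged that the transition state would be best described as central.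

What can be read off the drawings without any number? C7-O5 forms, C7-N1 breaks and C9-O5 breaks. The reacting atoms C7, N1, C9 and O5 make a ring of four atoms at the transition state. The hydrogen on N1 stays where it is.

The data set of Grambow, Pattanaik and Green gives the saddle point and the energies at B97-D3/def2-mSVP: electronic energies in the gas phase, each side as the set optimised it, the molecules of a side together as one complex. Ours, at B3LYP-D3(BJ)/def2-SVP on the set's geometries, are the bond orders (Wiberg, IAO basis), the IAO charges and any energy named at that level. The set checked that the motion of the imaginary mode fits the bonds that change, and it reports no path followed down from the saddle point.

What has to be known about the new bond is its distance. The optimised saddle point has a C7-O5 distance of 2.08 Å at the transition state, to be set beside a C7-O5 distance of 1.44 Å in the products' complex. On this distance, the blind forecast of 2.10 Å for C7-O5 at the transition state came out 0.02 Å too long, which counts as a hit.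

How long is the bond that C7 gives up? In the reactant picture one finds a C7-N1 distance of 1.46 Å in the reactant, and the saddle point shows a C7-N1 distance of 2.26 Å at the transition state. The forecast of 2.05 Å for C7-N1 came out 0.21 Å too short. The guess that the forming bond would be the longer of the two did not hold.

The third bond of the ring needs the same pair of lengths. The calculation finds a C9-O5 distance of 1.37 Å in the reactant and a C9-O5 distance of 1.51 Å at the transition state.

Lengths of unlike bonds are awkward to compare, and bond orders serve here. The carbon between its two partners carries a bond order of 0.34 for C7-O5 and a bond order of 0.35 for C7-N1. Within the carbamate part there is a bond order of 0.75 for C9-O5 and a bond order of 1.48 for N1-C9.

What do the charges show where the ethyl group departs? On nitrogen the analysis assigns a charge of -0.34 e on N1 in the reactant and a charge of -0.57 e on N1 at the transition state. The migrating carbon has a charge of -0.13 e on C7 in the reactant and a charge of 0.00 e on C7 at the transition state.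

How far has each bond come, as a share of its own change? In turn: C7-O5 stands at 35% of its change in bond order, C7-N1 stands at 64% of its change in bond order, and C9-O5 stands at 27% of its change in bond order. On average the three forming and breaking bonds stand at 42% of their change in bond order. As for where the saddle point lies between the two sides, the blind forecast that the transition state would be central holds: the transition state is central.

The energies remain. The two sides differ by a reaction energy of 16.4 kcal/mol. For the way back there is a reverse barrier above the products' complex that comes to 64.9 kcal/mol. The forward climb comes out as a barrier of 81.3 kcal/mol above the reactant. Against that figure, the blind forecast of 65.0 kcal/mol for the barrier came out 16.3 kcal/mol too low.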